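The cyclopropyl member is drawn as `Br[C:3]([CH:2]=[CH2:6])=[CH2:7].C[C:4](C1CC1)=[S:9]>>C[C@@:4]1(C2CC2)[CH2:7][C:3](Br)=[CH:2][CH2:6][S:9]1`, and the methoxymethyl member as `Br[C:3]([CH:2]=[CH2:6])=[CH2:7].COC[C:4](C)=[S:9]>>COC[C@:4]1(C)[CH2:7][C:3](Br)=[CH:2][CH2:6][S:9]1`.

Read from left to right, both reactions drawn here are of one class: each is a hetero-Diels-Alder reaction of a diene with a thiocarbonyl compound.

One group separates the two structures: the substituent on C4 of the thiocarbonyl compound is a cyclopropyl ring in the cyclopropyl member and a methoxymethyl chain in the methoxymethyl member. That group stands directly on C4, an atom that gains a bond, and C4 carries a methyl group in each member. In the cyclopropyl member, one carbon of the three-membered ring is joined to C4. In the methoxymethyl member, a methylene carbon links C4 to an ether oxygen, which carries a methyl group. The diene is the same in both reactions: a four-carbon chain running from C7 through C3 and C2 to C6, with a bromine on C3. Two bonds form, C7-C4 and C6-S9. C4-S9, C7-C3 and C2-C6 each drop to a single bond, and C3-C2 rises to a double bond. No drawn bond breaks entirely. Each product is a six-membered ring running through C4, C7, C3, C2, C6 and S9. The bromine stays on C3, and C4 is a stereocentre bearing the methyl group and the varied group.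

At 1.0 kcal/mol or less a gap counts as too close to call; both kinds of energy rest on the geometries computed at B3LYP-D3(BJ)/def2-SVP, and the harmonic frequencies are computed there too; either member's barrier starts from the separated molecules; the level and the medium stay the same throughout: B3LYP-D3(BJ)/def2-SVP, in the gas phase; to get the zero-point-corrected energy, the harmonic vibrations' zero-point energy is added to the electronic energy. Each member's transition state is the exo one; the endo paths are not compared here.

The barriers in electronic energy are 8.0 kcal/mol for the cyclopropyl member and 4.1 kcal/mol for the methoxymethyl member; the gap is 3.9 kcal/mol, and the lower barrier is the methoxymethyl member's.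

For the cyclopropyl member the barrier in the zero-point-corrected energy is 9.5 kcal/mol, for the methoxymethyl member it is 5.7 kcal/mol: the methoxymethyl member has the lower barrier, by 3.8 kcal/mol.

From electronic energy to the zero-point-corrected energy the cyclopropyl member's barrier moves by +1.5 kcal/mol and the methoxymethyl member's by +1.6 kcal/mol; the gap, the methoxymethyl member's barrier less the cyclopropyl member's, goes from -3.9 kcal/mol to -3.8 kcal/mol: a move of 0.1 kcal/mol.

With 80 pairs of 107 reactions of this class counted, the sizes of the moves have these medians: 1.3 kcal/mol for a barrier, 0.1 kcal/mol for a gap; for eight of ten gaps the move is 0.3 kcal/mol or less; where the gap is called in electronic energy, in 57 pairs, the order holds in the zero-point-corrected energy in 57, turns in none and is too close to call in none; this pair is one of those counted.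

As for a further pair of this class, the gap in the zero-point-corrected energy is estimated as the gap in electronic energy, plus or minus 0.3 kcal/mol in eight cases of ten; a single barrier is another matter: its median move, 1.3 kcal/mol, is at least twice the gap's, 0.1 kcal/mol; the 0.3 kcal/mol comes from the spread of the gaps' moves and says nothing of the error of the harmonic treatment.

The gap of this pair moves by 0.1 kcal/mol, which lies within the 0.3 kcal/mol that covers eight cases of ten; and the order stands: the lower barrier is the methoxymethyl member's in electronic energy and in the zero-point-corrected energy.

How often such an estimate holds was counted on some computed cases of the class; for further cases it may hold less often.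

Outside that comparison, on the same geometries, the more reliable ωB97M-V/def2-TZVP gives electronic barriers of 14.8 kcal/mol for the cyclopropyl member and 11.4 kcal/mol for the methoxymethyl member.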